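`C/N=[C:4](/O)[CH2:8][C-:6]=[NH2+:2]`

Let us draw the ring on the board: three carbons, C4, C8 and C6, and that triangle is where the bonds change. In the reactant `C/N=[C:4](/O)[CH2:8][C-:6]=[NH2+:2]` only two of its sides are drawn as bonds. The methylene carbon C8 sits in the middle, joined on one hand to C4, the carbon that bears the hydroxyl group and the double bond to the methylated nitrogen, and on the other hand to C6, which is drawn with a negative formal charge and a double bond to N2, the positively charged amino nitrogen. In the product `C/N=[C:4](/O)[C:6]([NH2:2])=[CH2:8]` it is C6 that sits in the middle: it holds C4, the amino nitrogen N2 and a terminal methylene group at C8.

So we can read the bookkeeping straight off the two drawings. C4-C6 forms. C4-C8 breaks. C6-C8 rises to a double bond, and C6-N2 drops to a single bond. The whole group on C4 moves over from one carbon to its neighbour, and the triangle is the shape the reacting atoms take at the transition state.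

What do we want to know? Where along the path does the transition state lie? How long are the two sides of the triangle that meet at C4 when we get there? Do C4-C6 and C4-C8 change together or one after the other? And how high is the top?

Two conventions go on the board before we walk the path. On the bonds, by bond order is meant the Wiberg bond order in the IAO basis. On the energies, unless something else is named, an energy here is an electronic energy at B3LYP-D3(BJ)/def2-SVP in the gas phase, and a barrier is counted from the minimum at the reactant end of the path.

Now we follow the path from the reactant end and stop where all three carbons are in contact, with our eyes on the two sides at C4. The calculation gives that 50% into the stretch of the path in which the bonds change, the electronic energy at B3LYP-D3(BJ)/def2-SVP in the gas phase stands at 26.9 kcal/mol above the minimum at the reactant end of the path; C4-C6 is 1.67 Å long (bond order 0.63), C4-C8 is 1.70 Å long (0.63). This is also the place we asked about, for the transition state comes at 50% of the stretch of the path in which the bonds change.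

For the height of the top the calculation gives a 26.9 kcal/mol barrier in electronic energy above the minimum at the reactant end of the path at B3LYP-D3(BJ)/def2-SVP in the gas phase. On the same geometries it gives a 30.8 kcal/mol barrier in electronic energy above the minimum at the reactant end of the path at ωB97M-V/def2-TZVP//B3LYP-D3(BJ)/def2-SVP in the gas phase.

Next we go on to the product end of the stretch and look at the same two distances again, and at where the energy stands against the starting minimum. The calculation gives that 99% into the stretch of the path in which the bonds change, the electronic energy at B3LYP-D3(BJ)/def2-SVP in the gas phase stands at -6.2 kcal/mol above the minimum at the reactant end of the path; C4-C6 is 1.51 Å long (bond order 0.94), C4-C8 is 2.13 Å long (0.09).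

That leaves the question of sequence between the two sides of the triangle at C4, and here the calculation finds that along the path C4-C6 changes before C4-C8.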